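In the step `FC(F)(F)/[CH:1]=[CH:2]/[CH:9]=[CH2:6].C[C:4](C)=[CH:3][N+](=O)[O-]>>C[C:4]1(C)[CH2:6][CH:9]=[CH:2][C@@H:1](C(F)(F)F)[C@@H:3]1[N+](=O)[O-]`, C1 carries the trifluoromethyl group and stands at one end of the chain C1, C2, C9, C6, whose other end, C6, is a methylene end. On the other molecule, C3 bears the nitro group and one hydrogen, and its neighbour C4 bears two methyl groups.

The step drawn here, read from left to right, is a Diels-Alder reaction.

C6-C4 forms and C1-C3 forms, so a six-membered ring closes in the product. C9-C2 rises to a double bond. C6-C9 drops to a single bond, C2-C1 drops to a single bond and C4-C3 drops to a single bond. The reacting atoms form a ring of six atoms at the transition state, which is exo with the nitro group as reference.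

How high is the barrier of this step? And does its height stay one number once the kind of energy and the starting point of the count change?

For all that comes next, the level is ωB97M-V/def2-TZVP//B3LYP-D3(BJ)/def2-SVP in the gas phase, the energies are given in electronic energy and a barrier is counted from the separated molecules, unless something else is named. On that footing the step meets a barrier of 22.3 kcal/mol at ωB97M-V/def2-TZVP//B3LYP-D3(BJ)/def2-SVP in the gas phase, in electronic energy, above the separated molecules.

What becomes of this figure when the vibrations of the molecules enter the count? The first term brings a barrier of 24.2 kcal/mol at ωB97M-V/def2-TZVP//B3LYP-D3(BJ)/def2-SVP in the gas phase, in electronic energy with zero-point energy, above the separated molecules. Next in line stands a barrier of 23.3 kcal/mol at ωB97M-V/def2-TZVP//B3LYP-D3(BJ)/def2-SVP in the gas phase, in enthalpy, above the separated molecules. The following rung carries a barrier of 38.3 kcal/mol at ωB97M-V/def2-TZVP//B3LYP-D3(BJ)/def2-SVP in the gas phase, in free energy (harmonic, 1 atm), above the separated molecules.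

How are the softest vibrations handled? The treatment after Grimme gives each vibration an entropy between that of a harmonic oscillator and that of a free rotor, the closer to the rotor the softer the vibration, while zero-point energy and enthalpy stay harmonic. This treatment gives the step a barrier of 38.9 kcal/mol at ωB97M-V/def2-TZVP//B3LYP-D3(BJ)/def2-SVP in the gas phase, in free energy (low modes after Grimme, 1 atm), above the separated molecules.

Does the standard state change the figure as well? Here the calculation has a barrier of 36.4 kcal/mol at ωB97M-V/def2-TZVP//B3LYP-D3(BJ)/def2-SVP in the gas phase, in free energy (harmonic, 1 M), above the separated molecules and a barrier of 37.0 kcal/mol at ωB97M-V/def2-TZVP//B3LYP-D3(BJ)/def2-SVP in the gas phase, in free energy (low modes after Grimme, 1 M), above the separated molecules.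

From where is the barrier counted? The second starting point brings a barrier of 26.3 kcal/mol at ωB97M-V/def2-TZVP//B3LYP-D3(BJ)/def2-SVP in the gas phase, in electronic energy, above the complex of the two partners. It also brings a barrier of 29.2 kcal/mol at ωB97M-V/def2-TZVP//B3LYP-D3(BJ)/def2-SVP in the gas phase, in free energy (low modes after Grimme, 1 M), above the complex of the two partners.

How far apart do the two starting points lie? Counted from the complex of the two partners the barrier in electronic energy at B3LYP-D3(BJ)/def2-SVP in the gas phase is 7.6 kcal/mol higher than counted from the separated molecules. Keep basis-set superposition in mind: with a double-zeta basis, partners that sit close use each other's basis functions, so the complex and the saddle point both come out a few kcal/mol too low relative to the separated molecules.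

Where does the step lead? The step has a reaction energy of -35.9 kcal/mol at B3LYP-D3(BJ)/def2-SVP in the gas phase, in electronic energy, between the minima at the two ends of the path. It shows a reaction energy of -41.1 kcal/mol at ωB97M-V/def2-TZVP//B3LYP-D3(BJ)/def2-SVP in the gas phase, in electronic energy, between the minima at the two ends of the path.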